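`C[C:1](=[O:7])/[CH:6]=[CH:5]\[O:9][C:4](=O)c1ccc(C#N)cc1>>C/[C:1]([O:7][C:4](=O)c1ccc(C#N)cc1)=[CH:6]/[CH:5]=[O:9]`

`C[C:1](=[O:7])/[CH:6]=[CH:5]\[O:9][CH:4]=O>>C/[C:1]([O:7][CH:4]=O)=[CH:6]/[CH:5]=[O:9]`

Taken from left to right as drawn, each of the two reactions is a 1,5-shift of an acyl group between the two oxygens of an enol ester of a 1,3-dicarbonyl compound.

The single change between the two structures is the group on C4: a 4-cyanophenyl group in the 4-cyanophenyl member, a hydrogen atom in the hydrogen member. The left-hand side of each reaction is a methyl ketone with O7 on its carbonyl carbon C1; C1 is joined to C6, a double bond links C6 to C5, and C5 bears O9, the ester oxygen that carries the acyl carbon C4. The right-hand side is an isomer in which O7 is the ester oxygen on C1 and carries C4, and the chain ends in an aldehyde with C5 and O9 as its carbonyl group. Both members change the same bonds. The right-hand side has the new bond O7-C4, and O9-C4 is lost. C1-C6 and C5-O9 each rise to a double bond; O7-C1 and C6-C5 each drop to a single bond. The changed group sits directly on C4, an atom whose bonds change, on each side: next to O9 on the left-hand side and next to O7 on the right-hand side. C1, C5 and C6 lie further off, and within the 4-cyanophenyl group the cyano group stands at the ring position opposite the carbon bonded to C4.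

Two reaction energies within 1.0 kcal/mol of each other are too close to call; otherwise the more negative one is named as the lower; right-hand side less left-hand side, taken between the reactant and the product, each at its lowest located minimum: that is either member's reaction energy; the four numbers rest on the structures optimised at B3LYP-D3(BJ)/def2-SVP; what is compared throughout is the electronic reaction energy in the gas phase. For the reaction energy at B3LYP-D3(BJ)/def2-SVP the calculation returns 3.4 kcal/mol for the 4-cyanophenyl member and 2.7 kcal/mol for the hydrogen member; the two differ by 0.7 kcal/mol: too close to call. At ωB97M-V/def2-TZVP, 5.4 kcal/mol is computed as the reaction energy of the 4-cyanophenyl member, 2.7 kcal/mol as that of the hydrogen member; the hydrogen member's reaction energy is the lower of the two, by 2.7 kcal/mol. The difference, the hydrogen member's reaction energy less the 4-cyanophenyl member's, is itself a reaction energy: that of a formal exchange, the hydrogen member's reaction run forwards and the 4-cyanophenyl member's run backwards. The shifts from B3LYP-D3(BJ)/def2-SVP to ωB97M-V/def2-TZVP are +2.0 kcal/mol (the 4-cyanophenyl member) and 0.0 kcal/mol (the hydrogen member); with its sign, the difference is -0.7 kcal/mol before and -2.7 kcal/mol after the change, 2.0 kcal/mol apart. The count for this class covers 310 pairs built from 234 reactions: a reaction energy shifts by 0.3 kcal/mol in the median, a difference by 0.3 kcal/mol (sizes only); eight in ten differences change by 0.8 kcal/mol at most; 83 pairs can be ranked at B3LYP-D3(BJ)/def2-SVP, and at ωB97M-V/def2-TZVP the ranking is unchanged in 56, reversed in none and lost, as too close, in 27; the pairs counted for the class include this pair. If a pair is a new one of this class, take the difference at ωB97M-V/def2-TZVP to be its value at B3LYP-D3(BJ)/def2-SVP: within 0.8 kcal/mol of that value eight times out of ten; the lower member stays the lower in 56 of 83 pairs that can be ranked; for a single reaction energy the median shift, 0.3 kcal/mol, is not above the 0.3 kcal/mol by which a difference changes; whether either level is right in itself, these counts do not say. For this pair the rule is off by 2.0 kcal/mol, a miss outside the 0.8 kcal/mol that covers eight pairs in ten; and a ranking is possible at ωB97M-V/def2-TZVP (the hydrogen member lower) but not at B3LYP-D3(BJ)/def2-SVP.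

How often such an estimate holds was counted on some computed cases of the class; for further cases it may hold less often.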